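`N[C:7](O)=[CH2:8].O=[CH2:2]`

What has to be known before any barrier can mean something? First, the bonds. C8-C2 forms, C7-H2 forms, C2-H2 breaks, and C7-C8 drops to a single bond. The structures say where each atom starts. In `[CH2:8]=[C:7](N)O`, C7 carries the amino group and the hydroxyl group, and C8 is the methylene end of the double bond. In `[CH2:2]=O`, C2 carries H2 and is double-bonded to oxygen. In the product `N[CH:7](O)[CH2:8][CH:2]=O`, C7 keeps both of its groups and now holds the former H2, C8 links C7 to C2, and C2 keeps its double bond to oxygen. All of this happens in the same step, and at the saddle point the reacting atoms C7, C8, C2 and H2 form a ring of four atoms.

Where does that saddle point come from? It and the minima on both sides were optimised at B3LYP-D3(BJ)/def2-SVP, and each other level is a single point on those structures. For every energy that comes next, the level is B3LYP-D3(BJ)/def2-SVP in the gas phase and the energies are given in electronic energy, unless something else is named; a barrier is counted from the separated molecules.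

What, then, does a change of level do to this barrier, and in which direction? Take B3LYP/def2-SVP to begin with. In electronic energy in the gas phase, the change from B3LYP-D3(BJ)/def2-SVP to B3LYP/def2-SVP//B3LYP-D3(BJ)/def2-SVP raises the barrier, counted from the separated molecules, by 3.6 kcal/mol. And ωB97M-V/def2-TZVP, whose name differs in functional and in basis set? In electronic energy in the gas phase, the change from B3LYP-D3(BJ)/def2-SVP to ωB97M-V/def2-TZVP//B3LYP-D3(BJ)/def2-SVP raises the barrier, counted from the separated molecules, by 5.4 kcal/mol.

A shift still leaves the question of height open. How high is the barrier at each level? The starting value is a barrier in electronic energy above the separated molecules at B3LYP-D3(BJ)/def2-SVP in the gas phase that comes to 35.0 kcal/mol. The single point that comes next in the same order gives a barrier in electronic energy above the separated molecules at B3LYP/def2-SVP//B3LYP-D3(BJ)/def2-SVP in the gas phase that comes to 38.6 kcal/mol. The remaining single point gives a barrier in electronic energy above the separated molecules at ωB97M-V/def2-TZVP//B3LYP-D3(BJ)/def2-SVP in the gas phase that comes to 40.4 kcal/mol.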